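The case starts at the reactant end of the path, where every bond stands as drawn on the left of `COC(=O)[N:1]=[N+:5]=[N-:8].COC(=O)OC[C:6]#[CH:9]>>COC(=O)OC[c:6]1[n:1](C(=O)OC)[n:5][n:8][cH:9]1`. The step drawn here, read from left to right, is a 1,3-dipolar cycloaddition of an azide to an alkyne.

The left-hand side holds two molecules. In the azide, N1 carries a methoxycarbonyl group and is joined to N5, and N5 is joined to the end atom N8; N5 bears the formal positive charge and N8 the formal negative one. In the alkyne, C6 and C9 share a triple bond; C9 stands at the end of the chain and carries a hydrogen, and C6 carries a methylene group whose oxygen belongs to a methyl carbonate. The right-hand side holds one molecule with a five-membered ring of three nitrogen atoms and two carbon atoms.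

Two bonds form, N1-C6 and N8-C9. N1-C6 joins the nitrogen bearing the methoxycarbonyl group to the carbon bearing the methylene group, and N8-C9 joins the end nitrogen to the carbon bearing the hydrogen. The ring runs N1, N5, N8, C9, C6 and back to N1. C6-C9 and N5-N8 stay in it as bonds between ring neighbours, drawn differently from the left-hand side. The drawing leaves open the energy along the path and the place of its highest point.

To follow that path, one convention is needed: what follows is electronic energy at B3LYP-D3(BJ)/def2-SVP in the gas phase, with each barrier counted from the complex of the two partners, wherever nothing else is named. The bond orders are of Wiberg's kind, in the IAO basis. The path runs in one stage.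

The distances to look at are those of N1-C6 and N8-C9: once 1% of the stretch of the path in which the bonds change lies behind, the electronic energy at B3LYP-D3(BJ)/def2-SVP in the gas phase has come to 13.3 kcal/mol above the complex of the two partners; N1-C6 measures 2.48 Å (bond order 0.07), N8-C9 measures 2.48 Å (0.07).

Where does the transition state lie? The transition state is reached at 31% of the stretch of the path in which the bonds change.

How high is the barrier? The calculation gives a barrier that comes to 21.4 kcal/mol above the complex of the two partners, in electronic energy at B3LYP-D3(BJ)/def2-SVP in the gas phase. Beside it stands a barrier that comes to 25.9 kcal/mol above the complex of the two partners, in electronic energy at ωB97M-V/def2-TZVP//B3LYP-D3(BJ)/def2-SVP in the gas phase.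

How far have the two forming bonds come at the transition state? At the transition state the two forming bonds stand, on average, at 24% of their change in bond order; under 40% counts as early and over 60% as late, so it is early; the per cent of the stretch measures something else, the place on the way.

Attention then turns again to N1-C6 and N8-C9: once 51% of the stretch of the path in which the bonds change lies behind, the electronic energy at B3LYP-D3(BJ)/def2-SVP in the gas phase has come to 13.8 kcal/mol above the complex of the two partners; N1-C6 measures 1.99 Å (bond order 0.53), N8-C9 measures 1.88 Å (0.66).

At 51% of that stretch the path is not yet at its end: the energy there lies 74.6 kcal/mol above the minimum at the product end of the path. For the whole step, the calculation returns a reaction energy of -60.8 kcal/mol between the minima at the two ends of the path, in electronic energy at B3LYP-D3(BJ)/def2-SVP in the gas phase.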